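`Clc1ccc([c:8]([cH:3]1)[NH:4][C:2]([CH2:1][CH2:7]Sc1ncccc1)=[O:6])C1=NCCO1`

Look first at what flanks the bond in question: C2 carries O6 and the chain carbon C1, while N4 carries H4 and the ring carbon C8.

`Clc1ccc([c:8]([cH:3]1)[NH:4][C:2]([CH2:1][CH2:7]Sc1ncccc1)=[O:6])C1=NCCO1`

Beyond C1 the chain runs through C7 to a sulfur, and that sulfur sits on a pyridine ring, on the carbon beside the ring nitrogen. C8 belongs to a benzene ring, with an oxazoline on the neighbouring carbon to one side and C3 on the other; the next carbon past C3 holds a chlorine. What moves here? The step is a turn about the bond from carbon to nitrogen of an N-aryl amide. Before the turn H4 stands on the side of O6, and after the turn C8 does. Energies and coordinates rest on OrbMol v2, a neural network potential.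

The forecaster took the form before the turn for the less favoured cis-type amide, with C8 opposite O6 and next to C1, and the form after the turn for the usual trans-type anilide. After the turn, it reasoned, the ring could lie nearly flat with the amide, the hydrogen on C3 could touch O6 weakly, and H4 could hydrogen-bond to the oxazoline nitrogen. Before the turn, it judged, C1 pressed against the ring and forced a twist that weakened both conjugation and that hydrogen bond, so it called the step downhill, by a little more than for a plain anilide. It traced the barrier to the loss of the nitrogen lone pair's donation into the carbonyl. It then argued that the aryl group competed for that lone pair, and that the chlorine and the oxazoline made the ring poorer still, which weakened the amide resonance and trimmed the climb from the stable side below that of a simple secondary amide. Counting from the higher form before the turn, it took off the energy gap as well. At the saddle point it pictured the nitrogen pyramidalized and C2-N4 close to a single bond, stretched well past its resting length.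

What does the turn cost? The zero is the first minimum, in gas-phase electronic energy, if nothing else is said. The path crosses a saddle point 9.8 kcal/mol above the start in electronic energy and carries a barrier of 9.2 kcal/mol in free energy at 298 K, low modes after Grimme. The path was followed from one initial conformer. Counted from the start, the final form is 5.4 kcal/mol lower in electronic energy, and in free energy at 298 K, end minus start is -5.4 kcal/mol. That leaves a return barrier of 15.2 kcal/mol in electronic energy.

Now follow the atoms. What happens to the bond that turns? Before the turn C2-N4 is 1.38 Å, at the transition state 1.44 Å, after the turn 1.37 Å. And the nitrogen? Before the turn the total of the bond angles around N4 is 359°, at the saddle point about 345°, after the turn 359°. The dihedral angle O6-C2-N4-H4 passes from about 20° before the turn to 116° in the transition structure and to about -175° after the turn, and the dihedral angle O6-C2-N4-C8 goes from about -175° before the turn to -111° at the saddle point and to about -5° after the turn. At the transition state both groups on N4 lean away from O6, one on each face of the carbonyl plane. C2-C1 turns as well on the way, and the torsion angle O6-C2-C1-C7 is about 50° before the turn, 24° at the saddle point and about 65° after the turn. C2-C1 is 1.52 Å before the turn, 1.51 Å in the transition state and 1.52 Å after the turn. Just one of the two ways over the top was computed. At the transition state the twist about N4-C8 (zero when flat) comes to about 40°; it is about 40° before the turn and about 15° after the turn. The potential aims to copy ωB97M-V/def2-TZVPD.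

How did the forecast fare? The forecast of 13.0 kcal/mol for the barrier in electronic energy was 3.2 kcal/mol too high. For the end minus the start in electronic energy the forecast came to -5.0 kcal/mol, 0.4 kcal/mol too high. And the geometry? The forecast of 1.44 Å for the axis at the saddle point met the computed value.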